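`C#[C:3][C@@H:9](O)[CH:7]=[O:2]`

What can be trusted before any calculation is what the drawing itself shows, and that is the place to start. C9 carries a hydroxyl group, a hydrogen, the aldehyde carbon C7 and the ethynyl group, which is attached through its inner carbon C3. C7 carries a hydrogen and a double bond to O2.

The step as drawn is `C#[C:3][C@@H:9](O)[CH:7]=[O:2]>>C#[C:3][C@H:7]1[O:2][C@@H:9]1O`. On the right of the arrow the ethynyl group sits on C7, and C7, O2 and C9 make a three-membered ring, with the hydroxyl group still on C9. Four bonds are involved. C7-C3 forms, C9-O2 forms and C9-C3 breaks, while C7-O2 drops to a single bond.

What would one make of this with no number in hand? The forecaster pictured a shift of the ethynyl group from C9 to C7, coupled to ring closure. The forecaster argued that the carbonyl side should be strongly favoured, so the step should run uphill and its transition state should be late, resembling the epoxide. The forecaster reasoned that the hydroxyl group should stabilise positive character at C9 as C3 departs. It expected C7-C3 to change first, with C9 then pulling O2 around to close the ring. The forecaster concluded that the path would run in two stages, migration and then closure. The forecaster reasoned that the barrier would pay for the carbonyl pi bond given up and for the migration itself, and it guessed a figure for that cost.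

Each of those claims needs a number, and each number needs its terms fixed. For the energies, what follows is electronic energy at B3LYP-D3(BJ)/def2-SVP in the gas phase wherever nothing else is named, with each barrier counted from the minimum at the reactant end of the path. For the bonds, the bond orders are of Wiberg's kind, in the IAO basis and the charges are IAO charges.

What does the molecule look like as the bonds begin to change? Three bonds deserve a look here: the two that form and the one that breaks. At 2% of the stretch of the path in which the bonds change the electronic energy at B3LYP-D3(BJ)/def2-SVP in the gas phase is 16.1 kcal/mol above the minimum at the reactant end of the path, with C7-C3 at 2.08 Å (bond order 0.10), C9-O2 at 2.39 Å (0.08), C9-C3 at 1.55 Å (0.94).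

Now comes a prior question for the top of the climb: where on the path does it lie? The transition state comes at 40% of the stretch of the path in which the bonds change. The same three bonds are the ones to inspect at that saddle point. At 40% of the stretch of the path in which the bonds change the electronic energy at B3LYP-D3(BJ)/def2-SVP in the gas phase is 65.7 kcal/mol above the minimum at the reactant end of the path, with C7-C3 at 1.57 Å (bond order 0.81), C9-O2 at 2.36 Å (0.24), C9-C3 at 2.11 Å (0.21). At 40% of that stretch the path is not yet at its end: the energy there lies 53.4 kcal/mol above the minimum at the product end of the path. The calculation finds a reaction energy in electronic energy between the minima at the two ends of the path at B3LYP-D3(BJ)/def2-SVP in the gas phase that comes to 12.3 kcal/mol.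

How high is that saddle point, counted at two levels of theory? The climb comes out as a 65.7 kcal/mol barrier in electronic energy above the minimum at the reactant end of the path at B3LYP-D3(BJ)/def2-SVP in the gas phase, set beside a 66.9 kcal/mol barrier in electronic energy above the minimum at the reactant end of the path at ωB97M-V/def2-TZVP//B3LYP-D3(BJ)/def2-SVP in the gas phase. On the height, the blind forecast of 58.0 kcal/mol for the barrier in electronic energy above the minimum at the reactant end of the path at B3LYP-D3(BJ)/def2-SVP in the gas phase came out 7.7 kcal/mol too low.

A position on the energy profile is one thing, and the state of the bonds at that position is another. What do the bonds say about this saddle point? The blind forecast that the transition state would be late does not hold: judged by how far the bond changes have come, the transition state is central.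

Do the bonds change together or one after the other? The test is where each one passes its midpoint. C7-C3 is half changed at 28% of the stretch of the path in which the bonds change, and C9-O2 is half changed at 67% of that stretch. C9-C3 is half changed at 25% of that stretch. At the saddle point itself, C7-C3 is further along than C9-O2 at the transition state. At the transition state, C9-C3 is further along than C9-O2. Over the whole course, along the path C9-O2 lags behind C9-C3. As for the sequence, the blind forecast that C7-C3 would change before C9-O2 along the path holds: along the path C7-C3 changes before C9-O2.

And the shape of the path as a whole, how many stages does it have? The forecast that the path would run in two stages does not hold: the path has a single stage.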